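`CC[C:9]#[N+:7][N-:3]C.C[Si](C)(C)[C:2]#[CH:4]`

We begin with what hangs on the reacting atoms. An ethyl group sits on C9, and a methyl group sits on N3. Between them stands N7, with the formal positive charge on N7 and the formal negative charge on N3. On the other partner a trimethylsilyl group sits on C2, while C4 carries a hydrogen. Here is the whole change as drawn: `CC[C:9]#[N+:7][N-:3]C.C[Si](C)(C)[C:2]#[CH:4]>>CC[c:9]1[n:7][n:3](C)[cH:4][c:2]1[Si](C)(C)C`. Two bonds form, C9-C2 and N3-C4, and the product as drawn holds a five-membered ring.

As drawn, from left to right, this step is a 1,3-dipolar cycloaddition of a nitrile imine to an alkyne.

From these structures alone the forecaster reasoned that the dipole would be reactive and high-lying, with a small frontier gap to a simple alkyne. The forecaster concluded that this should keep the barrier down. The forecaster argued that the linear alkyne carbons would have to bend, and that the ethyl and methyl groups should add a little cost. For the overall change the forecaster expected a strongly negative reaction energy. It reasoned that two pi bonds would be traded for two sigma bonds, and that the aromatic product ring should bring a large stabilisation.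

Now we want numbers, and we fix our convention first: unless something else is named, barriers are counted from the separated molecules and given in electronic energy, in the gas phase, at ωB97M-V/def2-TZVP//B3LYP-D3(BJ)/def2-SVP. The calculation finds a 5.9 kcal/mol barrier at ωB97M-V/def2-TZVP//B3LYP-D3(BJ)/def2-SVP in the gas phase, in electronic energy, above the separated molecules. The blind forecast of 13.0 kcal/mol for the barrier in electronic energy above the separated molecules at ωB97M-V/def2-TZVP//B3LYP-D3(BJ)/def2-SVP in the gas phase turned out 7.1 kcal/mol too high.

That is one number for this saddle point, and we can write others beside it. Next on the board stands a 6.9 kcal/mol barrier at ωB97M-V/def2-TZVP//B3LYP-D3(BJ)/def2-SVP in the gas phase, in electronic energy with zero-point energy, above the separated molecules. After it we write a 6.5 kcal/mol barrier at ωB97M-V/def2-TZVP//B3LYP-D3(BJ)/def2-SVP in the gas phase, in enthalpy, above the separated molecules. Going from electronic energy to enthalpy at B3LYP-D3(BJ)/def2-SVP in the gas phase moves the barrier, counted from the separated molecules, by 0.6 kcal/mol: the two values count as about the same.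

The free energy of activation is the gap in free energy between the saddle point and its reactants, the quantity that enters the rate constant. For our step we write a 19.2 kcal/mol barrier at ωB97M-V/def2-TZVP//B3LYP-D3(BJ)/def2-SVP in the gas phase, in free energy (harmonic, 1 atm), above the separated molecules. Going from electronic energy to free energy (harmonic, 1 atm) at B3LYP-D3(BJ)/def2-SVP in the gas phase raises the barrier, counted from the separated molecules, by 13.3 kcal/mol. Treating the low modes differently, we arrive at a 19.9 kcal/mol barrier at ωB97M-V/def2-TZVP//B3LYP-D3(BJ)/def2-SVP in the gas phase, in free energy (low modes after Grimme, 1 atm), above the separated molecules. The standard state is the last thing we vary. The harmonic treatment then gives a 17.3 kcal/mol barrier at ωB97M-V/def2-TZVP//B3LYP-D3(BJ)/def2-SVP in the gas phase, in free energy (harmonic, 1 M), above the separated molecules. The low-mode treatment gives an 18.0 kcal/mol barrier at ωB97M-V/def2-TZVP//B3LYP-D3(BJ)/def2-SVP in the gas phase, in free energy (low modes after Grimme, 1 M), above the separated molecules.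

Where does the step lead? The smaller basis shows a reaction energy of -101.3 kcal/mol at B3LYP-D3(BJ)/def2-SVP in the gas phase, in electronic energy, between the minima at the two ends of the path. The path ends with a reaction energy of -103.4 kcal/mol at ωB97M-V/def2-TZVP//B3LYP-D3(BJ)/def2-SVP in the gas phase, in electronic energy, between the minima at the two ends of the path. The separate molecules show a reaction energy of -107.8 kcal/mol at ωB97M-V/def2-TZVP//B3LYP-D3(BJ)/def2-SVP in the gas phase, in electronic energy, between the separate, relaxed molecules of the two sides. The blind forecast of -75.0 kcal/mol for the reaction energy in electronic energy between the separate, relaxed molecules of the two sides at ωB97M-V/def2-TZVP//B3LYP-D3(BJ)/def2-SVP in the gas phase turned out 32.8 kcal/mol too high.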